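Take the step as drawn: `C/[N+:6]([CH2-:4])=[CH:7]\C#N.C[C:1]#[C:5]C(F)(F)F>>C[N:6]1[CH2:4][C:1](C)=[C:5](C(F)(F)F)[C@H:7]1C#N`. What sits on the reacting atoms? Start with the left-hand molecule, `[CH2-:4]/[N+:6](C)=[CH:7]/C#N`. Its nitrogen, N6, carries a methyl group and a formal positive charge. Two of its carbon neighbours react, C4 and C7. C4 is a methylene end, with two hydrogens and a formal negative charge. C7 is joined to N6 by a double bond, and it carries one hydrogen and a cyano group.

Now the second molecule, `C[C:1]#[C:5]C(F)(F)F`. Its two reacting atoms, C1 and C5, are joined by a triple bond. C1 carries a methyl group and C5 carries a trifluoromethyl group. So each of these two carbons bears one substituent, and the two substituents differ.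

As drawn, from left to right, this step is a 1,3-dipolar cycloaddition of an azomethine ylide to an alkyne.

What has to happen between these atoms? Put the product beside them: `C[C:1]1=[C:5](C(F)(F)F)[C@@H:7](C#N)[N:6](C)[CH2:4]1`. You can see that two bonds form, C7-C5 and C4-C1. As drawn, no bond breaks. C5-C1 drops to a double bond. Which atom meets which? C7, the carbon with the cyano group, is bonded to C5, the carbon with the trifluoromethyl group. C4, the methylene end, is bonded to C1, the carbon with the methyl group.

Now walk round the new ring yourself: N6, C4, C1, C5, C7, and back to N6. How many atoms is that? Five: one nitrogen and four carbons. The formal charges on N6 and C4 are gone in the product, and all three bonds at N6 are single bonds. Where have the groups ended up? Each stays on its own atom: a methyl group on N6, a methyl group on C1, the trifluoromethyl group on C5, the cyano group on C7. The ring double bond now joins the carbon bearing the methyl group to the carbon bearing the trifluoromethyl group. C4 keeps its two hydrogens and lies between N6 and C1. C7 lies between N6 and C5, keeps its hydrogen and its cyano group, and is drawn as a stereocentre.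

Counted from the complex of the two partners, the energies are electronic, at B3LYP-D3(BJ)/def2-SVP in the gas phase; how far a bond has come is measured by the share made of its change in Wiberg bond order from end to end of the path.

4.1 kcal/mol is the barrier, -64.6 kcal/mol the reaction energy.

At the saddle point C7-C5 measures 2.50 Å (bond order 0.17) and C4-C1 measures 2.45 Å (bond order 0.21).

The 123 steps of its class, computed alike, have a median of 21% for how far the two forming bonds have come at the saddle point, and eight of ten lie between 15% and 23%; here it is 19% on the mean: this step lies inside that span.

Cut in two at their median reaction energy, -67.2 kcal/mol, these steps part so: the more downhill half has its saddle points at a median of 19%, the other half at 22%: in this class the bonds have come less far at the saddle points of the more downhill steps; this step is of the less downhill half.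

Its class beside two others computed alike, in the order of their median reaction energies; each gives that median and the median of how far the bonds have come at the saddle points: this step's own class, 123 steps: -67.2 kcal/mol, 21%; 251 steps of the kind a [2+2] cycloaddition of two ketenes to a 4-alkylidene beta-lactone (the diketene type): -30.8 kcal/mol, 33%; 409 steps of the kind a retro-hetero-Diels-Alder loss of carbon dioxide from a 3,6-dihydro-2-pyranone to a diene: -0.4 kcal/mol, 53%.

Eight of ten or more of the steps of this step's class keep within 6 points of its median; allow for as much on a next step of the class; less far the more downhill that next step is.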